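On seeing `FC(F)(F)[N:1]1[C:6](c2ccccc2)=[CH:7][C:4](=[O:9])[C:10]1=[O:3]>>FC(F)(F)/[N:1]=[C:6](\c1ccccc1)[CH:7]=[C:4]=[O:9].[C-:10]#[O+:3]` the forecaster reasoned that the bond between the two neighbouring carbonyl carbons C10 and C4 should already be long and weak. The step drawn here, read from left to right, is a loss of carbon monoxide from a pyrrole-2,3-dione to an imidoylketene.

A synthetic chemist reads the drawing atom by atom. The reactant is a five-membered ring. Going round it, the atoms are N1, C6, C7, C4 and C10. N1 carries the trifluoromethyl group and C6 carries the phenyl group, while C4 and C10 carry the carbonyl oxygens O9 and O3. N1-C10 breaks and C10-C4 breaks, and C10 leaves with O3 as carbon monoxide. C10-O3 rises to a triple bond, and in the open chain N1-C6 rises to a double bond, C7-C6 drops to a single bond and C4-C7 rises to a double bond. That leaves an imine at N1 and C6 and a ketene at C7, C4 and O9.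

The forecaster expected the electrons of C10-C4 to stay with C4 and build the ketene. It reasoned that C10-C4 should be stretched a long way at the transition state. The forecaster thought that N1-C10 would stretch only slightly and keep part of its amide character. The nitrogen lone pair was thought to go on feeding the departing carbonyl until late. The forecaster argued that the trifluoromethyl group on N1 would weaken N1-C10 and make the lost amide conjugation cheaper. The phenyl group on C6 should help the transition state a little through conjugation. The forecaster judged that these two groups would keep the thermal barrier accessible. The forecaster concluded that one bond far gone and the other hardly started would make a central transition state overall.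

Now to the calculation. The level is ωB97M-V/def2-TZVP//B3LYP-D3(BJ)/def2-SVP in the gas phase and the energies are given in electronic energy, unless something else is named; a barrier is counted from the reactant at its lowest located minimum. The first question at the bench is the height of the climb. The barrier in electronic energy above the reactant at its lowest located minimum in the gas phase, always with the saddle point and the minima on both sides as optimised at B3LYP-D3(BJ)/def2-SVP, comes to 35.7 kcal/mol at B3LYP-D3(BJ)/def2-SVP, 34.0 kcal/mol at B3LYP/6-31G(d), 35.7 kcal/mol at ωB97X-D/6-311+G(d,p), 36.1 kcal/mol at ωB97X-D/def2-TZVP and 33.5 kcal/mol at ωB97M-V/def2-TZVP. The blind forecast of 33.0 kcal/mol for the barrier in electronic energy above the reactant at its lowest located minimum at ωB97M-V/def2-TZVP//B3LYP-D3(BJ)/def2-SVP in the gas phase came out 0.5 kcal/mol too low, which counts as a hit.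

With the carbon monoxide gone, the calculation ends on a reaction energy in electronic energy between the separate, relaxed molecules of the two sides at ωB97M-V/def2-TZVP//B3LYP-D3(BJ)/def2-SVP in the gas phase that comes to 18.8 kcal/mol. A continuum around the molecule adds a term of its own. Going from the gas phase to the SMD (solvation model based on density) continuum model of toluene at B3LYP-D3(BJ)/def2-SVP, in electronic energy, raises the barrier, counted from the reactant at its lowest located minimum, by 3.6 kcal/mol. Going from the gas phase to the SMD (solvation model based on density) continuum model of acetonitrile at B3LYP-D3(BJ)/def2-SVP, in electronic energy, raises the barrier, counted from the reactant at its lowest located minimum, by 5.2 kcal/mol.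

Next come the two bonds that have to go, and C10-C4 is the place to start. The ring has a C10-C4 distance of 1.56 Å at the reactant end of the path. The optimised saddle structure has a C10-C4 distance of 2.14 Å at the transition state. The forecast of 2.10 Å for C10-C4 came out 0.04 Å too short, which counts as a hit.

Now the other bond. The ring has an N1-C10 distance of 1.43 Å at the reactant end of the path. The same optimised structure has an N1-C10 distance of 2.18 Å at the transition state. The forecast of 1.55 Å for N1-C10 came out 0.63 Å too short.

Distances tell a chemist where the atoms sit, and bond orders tell what is left of each bond. Charges are IAO charges and bond orders are Wiberg bond orders in the IAO basis, at B3LYP-D3(BJ)/def2-SVP. Around the remaining skeleton the calculation has a bond order of 1.55 for N1-C6 at the transition state, a bond order of 1.45 for C4-C7 and a bond order of 1.22 for C7-C6. The two oxygens carry a bond order of 2.40 for C10-O3 and a bond order of 1.98 for O9-C4. For the two bonds that break, the bond order of N1-C10 at the transition state, 0.24, is smaller than that of C10-C4, 0.32. The departing carbon shows 0.39 e on C10 at the reactant end of the path and 0.24 e on C10 at the transition state.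

What remains is the shape of the whole event. The path has a single stage, and along the path N1-C10 changes before C10-C4. N1-C10 has covered 77% of the way to its product bond order at the transition state, and C10-C4 has covered 64% of the way to its product bond order. The two breaking bonds have made 71% of their change in bond order on average. The blind forecast that the transition state would be central does not hold: this is a late transition state.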